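`BrC1(Br)CC(=[S:7])C1.CC(C)[C:9](=[O:2])[O:6][OH:1]`

Do you see what sits on the reacting atoms? S7 is doubly bonded to a ring carbon. That ring is four-membered, and the carbon across from the sulfur-bearing one carries two bromines. O1 carries H1 and is bonded to O6, and O6 is bonded to C9. C9 carries the double-bonded O2 and an isopropyl group. Here is the step: `BrC1(Br)CC(=[S:7])C1.CC(C)[C:9](=[O:2])[O:6][OH:1]>>BrC1(Br)CC(=[S:7]=[O:1])C1.CC(C)[C:9]([OH:2])=[O:6]`. The step drawn here, read from left to right, is an oxidation of a thiocarbonyl compound at sulfur to a sulfine (a thiocarbonyl oxide) by a peracid.

What has to change? S7-O1 forms and O1-O6 breaks. O1-H1 breaks and H1-O2 forms. O6-C9 rises to a double bond and C9-O2 drops to a single bond.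

What would you have said from the structures alone? The forecaster pictured one cyclic transfer of oxygen with no charged intermediate. It reasoned that a soft and polarizable thiocarbonyl sulfur should attack the peroxide oxygen more readily than a saturated sulfide would. The two bromines should slightly dampen that sulfur by induction, and the isopropyl group should make the peracid a slightly weaker oxidant. For the reaction energy, the forecaster reasoned that a weak oxygen-oxygen bond would give way to a strong sulfur-oxygen bond. It expected sulfine formation to release less than sulfoxide formation because the new bond would compete with the carbon-sulfur double bond for sulfur's electrons.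

So how high is the barrier? Here the level is ωB97M-V/def2-TZVP//B3LYP-D3(BJ)/def2-SVP in the gas phase, energies are told in electronic energy and a barrier is measured from the separated molecules, save where something else is named. The calculation gives an 18.9 kcal/mol barrier at ωB97M-V/def2-TZVP//B3LYP-D3(BJ)/def2-SVP in the gas phase, in electronic energy, above the separated molecules. The blind forecast of 10.0 kcal/mol for the barrier in electronic energy above the separated molecules at ωB97M-V/def2-TZVP//B3LYP-D3(BJ)/def2-SVP in the gas phase lies 8.9 kcal/mol under the calculated value.

Now walk through the kinds of energy. Next comes an 18.0 kcal/mol barrier at ωB97M-V/def2-TZVP//B3LYP-D3(BJ)/def2-SVP in the gas phase, in electronic energy with zero-point energy, above the separated molecules. After that stands an 18.3 kcal/mol barrier at ωB97M-V/def2-TZVP//B3LYP-D3(BJ)/def2-SVP in the gas phase, in enthalpy, above the separated molecules. Free energy enters with a 28.8 kcal/mol barrier at ωB97M-V/def2-TZVP//B3LYP-D3(BJ)/def2-SVP in the gas phase, in free energy (harmonic, 1 atm), above the separated molecules. A new treatment of the low modes brings a 31.1 kcal/mol barrier at ωB97M-V/def2-TZVP//B3LYP-D3(BJ)/def2-SVP in the gas phase, in free energy (low modes after Grimme, 1 atm), above the separated molecules. The standard state is the fixed reference concentration at which each dissolved species is counted. Change that reference and you find a 26.9 kcal/mol barrier at ωB97M-V/def2-TZVP//B3LYP-D3(BJ)/def2-SVP in the gas phase, in free energy (harmonic, 1 M), above the separated molecules. The low-mode treatment then brings a 29.2 kcal/mol barrier at ωB97M-V/def2-TZVP//B3LYP-D3(BJ)/def2-SVP in the gas phase, in free energy (low modes after Grimme, 1 M), above the separated molecules.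

What about other levels on the same geometries? With the saddle point and the minima on both sides kept as optimised at B3LYP-D3(BJ)/def2-SVP, the barrier in electronic energy above the separated molecules in the gas phase comes to 8.0 kcal/mol at B3LYP-D3(BJ)/def2-SVP, 7.8 kcal/mol at B3LYP-D3(BJ)/def2-TZVP, 22.1 kcal/mol at M06-2X/def2-TZVP, 18.7 kcal/mol at ωB97X-D/def2-TZVP and 18.9 kcal/mol at ωB97M-V/def2-TZVP. Change the basis set alone: set against B3LYP-D3(BJ)/def2-SVP, B3LYP-D3(BJ)/def2-TZVP//B3LYP-D3(BJ)/def2-SVP moves the barrier, counted from the separated molecules, by 0.2 kcal/mol: the two values count as about the same; both barriers are in electronic energy in the gas phase. Now change the functional as well: set against B3LYP-D3(BJ)/def2-SVP, M06-2X/def2-TZVP//B3LYP-D3(BJ)/def2-SVP raises the barrier, counted from the separated molecules, by 14.1 kcal/mol; both barriers are in electronic energy in the gas phase. Likewise, set against B3LYP-D3(BJ)/def2-SVP, ωB97X-D/def2-TZVP//B3LYP-D3(BJ)/def2-SVP raises the barrier, counted from the separated molecules, by 10.7 kcal/mol; both barriers are in electronic energy in the gas phase.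

And the surrounding medium? First, going from the gas phase to a conductor-like polarizable continuum model of acetonitrile at B3LYP-D3(BJ)/def2-SVP, in electronic energy, lowers the barrier, counted from the separated molecules, by 2.6 kcal/mol. Next, going from the gas phase to the SMD (solvation model based on density) continuum model of acetonitrile at B3LYP-D3(BJ)/def2-SVP, in electronic energy, moves the barrier, counted from the separated molecules, by 0.4 kcal/mol: the two values count as about the same. Then, going from the gas phase to a conductor-like polarizable continuum model of toluene at B3LYP-D3(BJ)/def2-SVP, in electronic energy, lowers the barrier, counted from the separated molecules, by 1.3 kcal/mol. Finally, going from the gas phase to the SMD (solvation model based on density) continuum model of toluene at B3LYP-D3(BJ)/def2-SVP, in electronic energy, moves the barrier, counted from the separated molecules, by 0.5 kcal/mol: the two values count as about the same.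

Where does the step lead? The path has a reaction energy of -40.5 kcal/mol at B3LYP-D3(BJ)/def2-SVP in the gas phase, in electronic energy, between the minima at the two ends of the path. The step shows a reaction energy of -51.9 kcal/mol at ωB97M-V/def2-TZVP//B3LYP-D3(BJ)/def2-SVP in the gas phase, in electronic energy, between the minima at the two ends of the path. The molecules give a reaction energy of -45.5 kcal/mol at ωB97M-V/def2-TZVP//B3LYP-D3(BJ)/def2-SVP in the gas phase, in electronic energy, between the separate, relaxed molecules of the two sides. The blind forecast of -52.0 kcal/mol for the reaction energy in electronic energy between the separate, relaxed molecules of the two sides at ωB97M-V/def2-TZVP//B3LYP-D3(BJ)/def2-SVP in the gas phase lies 6.5 kcal/mol under the calculated value.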